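`CC(=O)OC[n:2]1[n:6][n:5][c:9](-c2ccccc2)[n:1]1`

Four bonds are at stake, C9-N5, N2-N6, C9-N1 and N6-N5, and you can read all four off the reaction as drawn: `CC(=O)OC[n:2]1[n:6][n:5][c:9](-c2ccccc2)[n:1]1>>CC(=O)OC[N-:2][N+:1]#[C:9]c1ccccc1.[N:6]#[N:5]`. The step drawn here, read from left to right, is a loss of dinitrogen from a 2,5-disubstituted tetrazole to a nitrile imine.

What are you looking at on the left? A single molecule, `CC(=O)OC[n:2]1[n:6][n:5][c:9](-c2ccccc2)[n:1]1`, built on a five-membered ring of one carbon and four nitrogens. Walk round that ring: N2 is joined to N6, N6 to N5, N5 to C9, C9 to N1, and N1 back to N2. What sits on it? Two ring atoms carry substituents. C9 bears a phenyl ring. N2 bears a methylene group, and that methylene group is joined to the single-bonded oxygen of an acetate ester. N6, N5 and N1 carry nothing beyond their ring neighbours.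

Which bonds have to go? C9-N5 breaks and N2-N6 breaks, and these are the two ring bonds lost in this step. Does a connection appear between atoms that were apart? No, every change lies in bonds the ring already has. Where do the atoms end up? N6 and N5 leave as a separate molecule, `[N:6]#[N:5]`, and N6-N5 is drawn there as a triple bond. The other three ring atoms stay in one open chain, `CC(=O)OC[N-:2][N+:1]#[C:9]c1ccccc1`. What is new in it? C9-N1 is drawn as a triple bond, N1 now bears a formal positive charge, and N2 bears a formal negative charge. The phenyl ring on C9 and the methylene group with its ester on N2 are drawn as they were.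

Geometries from B3LYP-D3(BJ)/def2-SVP; on them electronic energies in the gas phase, barriers from the reactant at its lowest located minimum. The barrier of this step: 40.6 kcal/mol at B3LYP/def2-SVP; 39.4 kcal/mol at B3LYP-D3(BJ)/def2-SVP; the move, -1.2 kcal/mol. For that change the class's median is -0.1 kcal/mol over 171 steps computed alike; eight of ten lie between -0.6 kcal/mol and +0.2 kcal/mol; this step lies under the lower end of that span. A small median move, -0.1 kcal/mol: what counts on a next step of this class computed alike is the allowance, 0.5 kcal/mol around the barrier at B3LYP/def2-SVP with the median added: it held in eight of ten or more of these steps. For this step the sum is 40.5 kcal/mol and the barrier at B3LYP-D3(BJ)/def2-SVP 39.4 kcal/mol: 1.1 kcal/mol apart, outside the allowance; without the median added the miss is 1.2 kcal/mol; this step is itself among the 171 steps counted.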